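The reacting atoms stand at the end of a two-carbon chain on an amide nitrogen: `CC(=O)N(C)C[CH2:6][N+:5]#[C-:9]>>CC(=O)N(C)C[CH2:6][C:9]#[N:5]`. The step drawn here, read from left to right, is a rearrangement of an isocyanide to a nitrile. The molecule on the left, `[C-:9]#[N+:5][CH2:6]CN(C)C(C)=O`, is a tertiary acetamide with an isocyanide group at the end of that chain. The methylene carbon C6 bears this group through N5, and C9 is the terminal carbon. As drawn, N5 has a formal positive charge and C9 a formal negative charge. The molecule on the right, `CC(=O)N(C)C[CH2:6][C:9]#[N:5]`, is a tertiary acetamide with a cyano group at the end of the chain. In it, C9 is the carbon of the cyano group, bonded to C6, and N5 is the terminal nitrogen. Neither atom has a formal charge on this side. One bond forms, C6-C9, and one bond breaks, C6-N5, and both of them are bonds to the methylene carbon C6. The carbon on the other side of C6 takes part in neither change, and the amide nitrogen is the next atom along the chain from it. Both reaction energies are differences between the reactant and the product, each at its lowest located minimum, product side less reactant side; in this class one molecule becomes another; geometries, harmonic frequencies and energies are all computed at B3LYP-D3(BJ)/def2-SVP in the gas phase; 298.15 K, every species an ideal gas at 1 atm. This step's reaction energy: -20.2 kcal/mol in electronic energy, -20.1 kcal/mol in free energy; the correction is +0.1 kcal/mol. By itself the entropy term is +0.1 kcal/mol: no molecule is gained or lost, so little free motion is traded for vibration or back. Over all 14,077 computed steps in which one molecule becomes another, whatever their class, none larger than 26 non-hydrogen atoms, around a median of 0.0 kcal/mol, four in five of the corrections lie from -1.7 kcal/mol to +2.8 kcal/mol; where no class is known, nothing is added to the electronic reaction energy; keep a margin of 2.8 kcal/mol. Among 192 counted steps of this class the median correction is +0.4 kcal/mol; +0.1 kcal/mol to +0.5 kcal/mol holds four in five; this step lies at the lower end of that range. For a further step of the class: add 0.4 kcal/mol to its electronic reaction energy to obtain the one in free energy; margin 0.3 kcal/mol, that range's farthest reach from its median; what the margin covers is the correction's spread, not the error of a reaction energy. This step by the coarser rule: -20.2 kcal/mol unchanged, against -20.1 kcal/mol from the calculation, a gap of 0.1 kcal/mol, inside that rule's margin of 2.8 kcal/mol. With the class known, -20.2 kcal/mol plus 0.4 kcal/mol comes to -19.8 kcal/mol, which leaves 0.3 kcal/mol to the computed -20.1 kcal/mol, inside the class's margin of 0.3 kcal/mol; on this step the rule by the count of molecules is the closer of the two.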